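Which of the two new ring bonds gets going first when these two molecules meet? I start from the drawing: `O=[C:3]=[C:9](F)F.CC(C)([N+](=O)[O-])[C:6]#[CH:4]>>CC(C)([N+](=O)[O-])[C:6]1=[CH:4][C:3](=O)[C:9]1(F)F`. The step drawn here, read from left to right, is a [2+2] cycloaddition of a ketene with an alkyne to a cyclobutenone. Partner A is `O=[C:3]=[C:9](F)F`, which bears C3 and C9, and partner B is `[CH:4]#[C:6]C(C)(C)[N+](=O)[O-]`, which bears C4 and C6.

Now I read the atoms one at a time. C3 carries the oxygen and is double-bonded to C9. C9 carries two fluorine atoms. C4 carries the hydrogen of the alkyne. C6 is the other end of that alkyne, and it bears a carbon with two methyl groups and a nitro group. Two bonds form: C9-C6 and C3-C4. The drawn product is a four-membered ring. C9-C3 drops to a single bond. C4-C6 goes from a triple to a double bond. That is my inventory, and I hold on to it.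

I have several questions now. Do C9-C6 and C3-C4 grow in step, or does one run ahead? Where between the pair and the ring does the saddle point lie? How high is it, and what does each partner pay to get there? Where does the step end?

I take the lengths next. The saddle point shows C9-C6 at 2.81 Å and C3-C4 at 1.96 Å at the transition state. I hold that against the ring at the end of the path, with C9-C6 at 1.52 Å at the product end of the path and C3-C4 at 1.50 Å.

Now I want bond orders. By bond order is meant the Wiberg bond order in the IAO basis, by charge the IAO charge, at B3LYP-D3(BJ)/def2-SVP. I read a bond order of 0.35 for C3-C4 at the transition state and a bond order of 0.08 for C9-C6. How far has each new bond come? C3-C4 stands at 34% of its change in bond order, and C9-C6 stands at 8% of its change in bond order. That settles my opening question: along the path C3-C4 changes before C9-C6. What is the shape of the path? The path runs in two stages through a single transition state, with no minimum between them. And the position of the saddle point? On average the two forming bonds stand at 21% of their change in bond order at the transition state, and the transition state is early. What about the two bonds that were there from the start? I find a bond order of 1.47 for C9-C3 at the transition state and a bond order of 2.48 for C4-C6.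

Does charge move at the two ends of C3-C4? I set C3 with a charge of 0.33 e at the reactant end of the path beside C3 with a charge of 0.27 e at the transition state. The other end has C4 with a charge of -0.20 e at the reactant end of the path and C4 with a charge of -0.15 e at the transition state.

Now the energy. Energies are given in electronic energy at ωB97M-V/def2-TZVP//B3LYP-D3(BJ)/def2-SVP in the gas phase and a barrier is counted from the complex of the two partners, unless something else is named. The climb comes out as a barrier of 10.2 kcal/mol at ωB97M-V/def2-TZVP//B3LYP-D3(BJ)/def2-SVP in the gas phase, in electronic energy, above the complex of the two partners. What does bending each partner into shape cost? The electronic distortion energy of partner B at B3LYP-D3(BJ)/def2-SVP in the gas phase, 3.0 kcal/mol, is smaller than that of partner A, 13.9 kcal/mol. The 13.9 kcal/mol of electronic energy to distort partner A, the 3.0 kcal/mol of electronic energy to distort partner B and the electronic interaction energy of -14.5 kcal/mol between them add up to the barrier of 2.4 kcal/mol in electronic energy above the separated molecules at B3LYP-D3(BJ)/def2-SVP in the gas phase.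

One question remains, the end of the step. The ring closes the path with a reaction energy of -72.2 kcal/mol at ωB97M-V/def2-TZVP//B3LYP-D3(BJ)/def2-SVP in the gas phase, in electronic energy, between the minima at the two ends of the path.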